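Question: for the addition of `CC(=O)C#[N+][O-]` to `C=CC1CCC1`, describe how the bonds change along the computed reaction path, where the transition state lies, and how high the barrier is.

Answer. Begin with the groups around the reacting atoms, using the labelled reaction `CC(=O)[C:1]#[N+:9][O-:2].C1CC([CH:7]=[CH2:4])C1>>CC(=O)[C:1]1=[N:9][O:2][C@H:7](C2CCC2)[CH2:4]1`. In the nitrile oxide, C1 carries an acetyl group on one side and is drawn with a triple bond to N9 on the other. N9 bears a formal positive charge and is bonded to O2, which bears the formal negative charge. In the alkene, C4 is the unsubstituted methylene end of the double bond, and C7 is the inner carbon, which carries one hydrogen and a cyclobutyl ring.

The product `CC(=O)[C:1]1=[N:9][O:2][C@H:7](C2CCC2)[CH2:4]1` contains a new ring made of C1, N9, O2, C7 and C4. Two bonds form: C1-C4 is a new bond between the acetyl-bearing carbon and the methylene end, and O2-C7 is a new bond between the oxygen and the carbon that holds the cyclobutyl group. In the drawn structures C1-N9 drops to a double bond, and C4-C7 drops to a single bond. The acetyl group and the cyclobutyl ring are the same on both sides of the arrow. At the transition state the reacting atoms form a ring of five atoms.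

Three questions are open. Where do the atoms of the two new bonds stand at the reactant end of the path, and where at the product end? Do the two new bonds change together or one after the other? How high is the barrier?

Two conventions are needed. For the bonds, by bond order is meant the Wiberg bond order in the IAO basis. For the energies, energies are given in electronic energy at B3LYP-D3(BJ)/def2-SVP in the gas phase, unless something else is named, and a barrier is counted from the complex of the two partners.

Look at the reactant end and at the two gaps that have to close, from the acetyl-bearing carbon to the methylene end and from the oxygen to the substituted carbon. In the calculation, 2% into the stretch of the path in which the bonds change, the electronic energy at B3LYP-D3(BJ)/def2-SVP in the gas phase stands at 7.3 kcal/mol above the complex of the two partners; C1-C4 is 2.53 Å long (bond order 0.07), O2-C7 is 2.85 Å long (0.04).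

The next thing to locate is the top of the profile. According to the computed path, the transition state lies at 23% of the stretch of the path in which the bonds change. The climb to it comes out as a barrier of 10.3 kcal/mol in electronic energy above the complex of the two partners at B3LYP-D3(BJ)/def2-SVP in the gas phase. A single-point energy on the same geometry yields a barrier of 12.5 kcal/mol in electronic energy above the complex of the two partners at ωB97M-V/def2-TZVP//B3LYP-D3(BJ)/def2-SVP in the gas phase.

Now go to the product end and look at the same two contacts again, which are by then edges of the new ring. There, 97% into the stretch of the path in which the bonds change, the electronic energy at B3LYP-D3(BJ)/def2-SVP in the gas phase stands at 34.4 kcal/mol below the complex of the two partners; C1-C4 is 1.52 Å long (bond order 0.98), O2-C7 is 1.67 Å long (0.79).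

What remains is the sequence of the two new bonds, and for this each bond has its own mark on the path. For the carbon-carbon bond, C1-C4 is half changed at 37% of the stretch of the path in which the bonds change. For the oxygen-carbon bond, O2-C7 is half changed at 58% of that stretch. As for the sequence, along the path O2-C7 lags behind C1-C4.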